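`O=Cc1ccc(-[c:5]2[n:4][s:7][c:8](=O)[o:3]2)cc1`

Both molecules carry the same five-membered ring, with C5 joined to N4, N4 to S7, S7 to C8, C8 to O3 and O3 back to C5. C8 also bears an exocyclic carbonyl oxygen, and C5 bears a phenyl ring. All reacting atoms belong to the five-membered ring, and the one change lies outside it, at the para position of the phenyl ring. The formyl member `O=Cc1ccc(-[c:5]2[n:4][s:7][c:8](=O)[o:3]2)cc1` has a formyl group at that position, with its carbonyl carbon joined directly to the phenyl ring. The phenoxy member `O=[c:8]1[o:3][c:5](-c2ccc(Oc3ccccc3)cc2)[n:4][s:7]1` has a phenoxy group there, with an oxygen linking the phenyl ring to a second one. The varied group therefore stands on no reacting atom and next to none, and the whole phenyl ring separates it from C5. The step itself is written as `O=Cc1ccc(-[c:5]2[n:4][s:7][c:8](=O)[o:3]2)cc1>>O=Cc1ccc([C:5]#[N+:4][S-:7])cc1.O=[C:8]=[O:3]`. The two bonds that break are C5-O3 and S7-C8. C8 and O3 leave with the exocyclic oxygen as carbon dioxide. C5, N4 and S7 remain on the phenyl ring as a chain, drawn with a triple bond between C5 and N4, a positive formal charge on N4 and a negative one on S7.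

The forecaster pictured partial positive character building on the C5-N4 unit. It reasoned that a phenoxy group should donate electrons through the aryl ring and stabilise that charge. The forecaster expected a formyl group to do the opposite and pull density away from C5. The remote position of either group should weaken both effects. The forecaster concluded that the phenoxy member would have the lower barrier, by a small gap.

Barriers are counted from the reactant at its lowest located minimum; unless something else is named they are given in electronic energy, in the gas phase, at ωB97M-V/def2-TZVP//B3LYP-D3(BJ)/def2-SVP. The blind forecast that the phenoxy member would have the lower barrier holds: the barrier in electronic energy above the reactant at its lowest located minimum at ωB97M-V/def2-TZVP//B3LYP-D3(BJ)/def2-SVP in the gas phase for the phenoxy member, 40.4 kcal/mol, is lower than that for the formyl member, 42.5 kcal/mol. Set side by side, the barrier in electronic energy above the reactant at its lowest located minimum at ωB97M-V/def2-TZVP//B3LYP-D3(BJ)/def2-SVP in the gas phase of the formyl member lies 2.1 kcal/mol above that of the phenoxy member. On the size of that gap, the blind forecast of 1.5 kcal/mol for the gap by which the phenoxy member would lie below the other, both barriers taken in electronic energy above the reactant at its lowest located minimum at ωB97M-V/def2-TZVP//B3LYP-D3(BJ)/def2-SVP in the gas phase, came out 0.6 kcal/mol too small, which counts as a hit.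

How far has each bond come at the saddle point? The two transition states come next, and in what follows by bond order is meant the Wiberg bond order in the IAO basis, by charge the IAO charge, at B3LYP-D3(BJ)/def2-SVP. C5 carries the phenyl ring, and its bond to O3 is the one to set against S7-C8. C5-O3 is further along than S7-C8 at the transition state of the formyl member, and C5-O3 is further along than S7-C8 at the transition state of the phenoxy member. On the position along the path, the transition state is late in both members. The two members are about the same in the mean share of their change in bond order that the two breaking bonds have made, the charge on C5, the charge on S7, the charge on C8, the charge on O3 and the synchronicity, all at the transition state.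

Where does the step end? Once carbon dioxide has left, the reaction energy in electronic energy between the separate, relaxed molecules of the two sides at ωB97M-V/def2-TZVP//B3LYP-D3(BJ)/def2-SVP in the gas phase for the phenoxy member, 21.8 kcal/mol, and that for the formyl member, 22.3 kcal/mol, are about the same.

A final pair of numbers comes from the method behind the geometries. The formyl member has a barrier of 34.4 kcal/mol in electronic energy above the reactant at its lowest located minimum at B3LYP-D3(BJ)/def2-SVP in the gas phase for the formyl member. The phenoxy member has a barrier of 33.4 kcal/mol in electronic energy above the reactant at its lowest located minimum at B3LYP-D3(BJ)/def2-SVP in the gas phase for the phenoxy member.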